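Which bonds change in the step below, between which atoms, and what barrier does the calculation find for it? The reaction as drawn is `O=C1CC[N+:9](=[CH2:8])[N-:5]1.C=CC[CH:4]=[CH2:6]>>C=CC[C@H:4]1[CH2:8][N:9]2CCC(=O)[N:5]2[CH2:6]1`. As drawn, from left to right, this step is a 1,3-dipolar cycloaddition of an azomethine imine to an alkene.

In `[CH2:8]=[N+:9]1CCC(=O)[N-:5]1`, C8 is a methylene end, double-bonded to the positively charged N9, which is bonded directly to the negatively charged N5. N5 also bears the ring carbonyl carbon and N9 a ring methylene group, and with a second methylene group these atoms complete a five-membered ring. In `C=CC[CH:4]=[CH2:6]`, the reacting alkene has C6 as its terminal methylene and C4 as its methine carbon, and C4 bears the allyl group. Two bonds form, C8-C4 and N5-C6. C8-N9 drops to a single bond, and C4-C6 drops to a single bond. In `C=CC[C@H:4]1[CH2:8][N:9]2CCC(=O)[N:5]2[CH2:6]1`, N9 and N5 carry no formal charge. C4, C8, N9, N5 and C6 make up a new five-membered ring that shares the nitrogen-nitrogen bond with the first ring, and C4 is a stereocentre.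

All barriers rest on electronic energies from B3LYP-D3(BJ)/def2-SVP; the geometries are those optimised in the gas phase, and a solvent model enters by single-point energies on them; the zero of every barrier is the separated molecules. From the gas phase to a conductor-like polarizable continuum model of toluene this step's barrier goes from 6.2 kcal/mol to 8.6 kcal/mol: the change of medium shifts the barrier by +2.4 kcal/mol. Across the 222 steps counted in this class, the shifts centre on a median of +1.6 kcal/mol, with eight of ten inside +0.8 kcal/mol to +2.6 kcal/mol; this step, itself counted, lies within that span. If a further step of this class is in question, the estimate of the barrier in the conductor-like model of toluene is the value in the gas phase plus 1.6 kcal/mol; the margin that goes with the estimate is 1.0 kcal/mol, the span's greatest distance from the median; such a margin leaves the continuum model's own error aside; with 1.0 kcal/mol of margin on 1.6 kcal/mol, eight cases of ten share the sign of the shift, while its size runs from +0.8 kcal/mol to +2.6 kcal/mol. Worked through for this step, 6.2 kcal/mol plus 1.6 kcal/mol equals 7.8 kcal/mol; the barrier computed in the conductor-like model of toluene is 8.6 kcal/mol, so that 0.8 kcal/mol lies between the two, inside the margin; had nothing been added, 2.4 kcal/mol would lie between the two.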